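In `CC(C)[C@@H]1[C@@H](C)[C@:2]2(C)[N:8]=[N:3][C@H:6]1[N:1]=[N:9]2>>CC(C)[C@@H]1[C@@H](C)[C:2](C)=[N:8][N:3]=[CH:6]1.[N:1]#[N:9]`, bridgehead C2 carries a methyl group and bridgehead C6 carries a hydrogen; the ring carbon next to C2 bears a methyl group and a hydrogen, and the ring carbon next to C6 bears an isopropyl group and a hydrogen. As drawn, from left to right, this step is a retro-Diels-Alder loss of dinitrogen from the bicyclic adduct of an azine and an alkene. The reactant is a cage with three bridges of two atoms each between C2 and C6: the nitrogen pair N8 and N3, joined by a double bond; the nitrogen pair N9 and N1, also joined by a double bond; and the pair of saturated carbons that hold the methyl and isopropyl groups. Two bonds break, C2-N9 and N1-C6, and N9-N1 rises to the triple bond of dinitrogen, `N#N`. The six-membered ring left behind, `C[C:2]1=[N:8][N:3]=[CH:6][C@H](C(C)C)[C@H]1C`, is new in its bonds: C2-N8 rises to a double bond at the carbon with the methyl group, C6-N3 rises to a double bond at the carbon with the hydrogen, and N3-N8 drops to a single bond. On geometries from B3LYP-D3(BJ)/def2-SVP throughout: electronic energies in the gas phase, with barriers from the reactant at its lowest located minimum. This step's barrier reads 9.8 kcal/mol at B3LYP/def2-SVP and 9.6 kcal/mol at B3LYP-D3(BJ)/def2-SVP, a move by -0.2 kcal/mol. That move has a median of +0.3 kcal/mol in its class (376 steps computed alike) and runs from +0.1 kcal/mol to +0.6 kcal/mol in eight of ten: this step lies under the lower end of that span. A small median move, +0.3 kcal/mol: the allowance is what to mind; take the barrier at B3LYP/def2-SVP of a next step computed alike and add the median of its class; the barrier at B3LYP-D3(BJ)/def2-SVP should lie within 0.3 kcal/mol of that: it held in eight of ten or more of these steps. If nothing is added, this step's barrier at B3LYP/def2-SVP is 0.2 kcal/mol off the one at B3LYP-D3(BJ)/def2-SVP; adding the median gives 10.1 kcal/mol and leaves 0.5 kcal/mol: outside the allowance; on this step the median added makes the miss larger, not smaller. This step is one of the 376 steps counted.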